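The forecaster saw only the drawn structures, the bonds that change, the level, the medium and what was asked; it saw no number of the calculation. Partner A is `O=[C:6]=[CH:7]Br`, which bears C6 and C7, and partner B is `[O:4]=[CH:2]C1CC1`, which bears C2 and O4. C6 stands at the centre of partner A, double-bonded to C7 and to an oxygen, and C7 carries the bromine and a hydrogen. C2 in partner B carries the cyclopropyl ring and a hydrogen, and it is double-bonded to O4. Two bonds form, C7-C2 and C6-O4. C7-C6 drops to a single bond and C2-O4 drops to a single bond. The drawn product holds a four-membered ring that carries the bromine and the cyclopropyl ring on neighbouring carbons.

The forecaster reasoned that a lone pair on O4 would attack the electrophilic C6. It expected C7 to close onto C2 with the nucleophilic density that it carried. C6-O4 should therefore be the short contact at the transition state, and C7-C2 should still be long. The forecaster thought that the bromine on C7 would make C6 more electrophilic and would ease the attack by oxygen. It judged that the cyclopropyl group on C2 would have a mildly favourable net effect. It argued that two closed-shell partners would have to reorganise. Partner B would have to approach out of its own plane as well. The complex of the two partners would already have recovered some attraction. The forecaster concluded that these demands would set the barrier above that complex. It judged that the transition state would be central, since the carbon-oxygen bond would be largely formed, the carbon-carbon bond would remain long and the product would carry a four-membered ring.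

The geometry of the saddle point comes next. The optimised structure has a C7-C2 distance of 2.42 Å at the transition state. The forecast of 2.25 Å for C7-C2 was 0.17 Å too short. The same structure has a C6-O4 distance of 1.61 Å. The forecast of 1.80 Å for C6-O4 was 0.19 Å too long. The path ends with a C7-C2 distance of 1.54 Å at the product end of the path and a C6-O4 distance of 1.37 Å.

Bond orders are Wiberg bond orders in the IAO basis and charges are IAO charges, at B3LYP-D3(BJ)/def2-SVP. The saddle point carries C7-C2 with a bond order of 0.27 at the transition state and C6-O4 with a bond order of 0.60. The two bonds drawn double in the partners appear as C7-C6 with a bond order of 1.34 and C2-O4 with a bond order of 1.36. C7-C2 stands at 28% of its change in bond order, and C6-O4 stands at 55% of its change in bond order. The two forming bonds have made 41% of their change in bond order on average, with a synchronicity of 0.67 at the transition state. The blind forecast that the transition state would be central holds: the transition state is central. Along the path the bonds change in one stage.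

The atoms of the carbonyl group of partner B can be followed along the path. The path has a charge of -0.39 e on O4 at the reactant end of the path and a charge of -0.32 e on O4 at the transition state. It also has a charge of 0.27 e on C2 at the reactant end of the path and a charge of 0.21 e on C2 at the transition state.

Next come the frontier orbitals of the two partners. Partner A has the HOMO of partner A at -6.5 eV at B3LYP-D3(BJ)/def2-SVP and the LUMO of partner A at -2.3 eV at B3LYP-D3(BJ)/def2-SVP. Partner B has the HOMO of partner B at -7.0 eV at B3LYP-D3(BJ)/def2-SVP and the LUMO of partner B at -0.6 eV at B3LYP-D3(BJ)/def2-SVP. The gap from the HOMO of partner B to the LUMO of partner A at B3LYP-D3(BJ)/def2-SVP, 4.6 eV, is smaller than the gap from the HOMO of partner A to the LUMO of partner B at B3LYP-D3(BJ)/def2-SVP, 5.9 eV.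

The energies remain. What follows is electronic energy at ωB97M-V/def2-TZVP on geometries from B3LYP-D3(BJ)/def2-SVP in the gas phase wherever nothing else is named, with each barrier counted from the complex of the two partners. The energy of the saddle point can be taken apart by partner. The 24.6 kcal/mol of electronic energy to distort partner A, the 6.8 kcal/mol of electronic energy to distort partner B and the electronic interaction energy of -18.3 kcal/mol between them add up to the barrier of 13.1 kcal/mol in electronic energy above the separated molecules at B3LYP-D3(BJ)/def2-SVP in the gas phase. The electronic distortion energy of partner B at B3LYP-D3(BJ)/def2-SVP in the gas phase, 6.8 kcal/mol, is smaller than that of partner A, 24.6 kcal/mol. The step as a whole carries a reaction energy of -28.8 kcal/mol in electronic energy between the minima at the two ends of the path at ωB97M-V/def2-TZVP//B3LYP-D3(BJ)/def2-SVP in the gas phase. The climb on the path comes out as a 23.0 kcal/mol barrier in electronic energy above the complex of the two partners at ωB97M-V/def2-TZVP//B3LYP-D3(BJ)/def2-SVP in the gas phase. The blind forecast of 25.0 kcal/mol for the barrier in electronic energy above the complex of the two partners at ωB97M-V/def2-TZVP//B3LYP-D3(BJ)/def2-SVP in the gas phase was 2.0 kcal/mol too high, which counts as a hit.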